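Student: What happens, bond by bond, when this azide meets this alkene?

Tutor: Start with what sits on the reacting atoms in `COC[N:8]=[N+:5]=[N-:6].C[C:2](C(=O)C(F)(F)F)=[CH2:9]>>COC[N:8]1[N:5]=[N:6][CH2:9][C@@:2]1(C)C(=O)C(F)(F)F`. On the azide side, N8 carries the methoxymethyl group and is bonded to N5, and N5 is bonded to the terminal N6, which carries no other group. As drawn, N5 has a formal plus charge and N6 a formal minus charge. On the alkene side, C2 carries a methyl group and a carbonyl group whose carbon bears a trifluoromethyl group, while C9 is a bare methylene end.

As drawn, from left to right, this step is a 1,3-dipolar cycloaddition of an azide to an alkene.

Compare the two sides and you can read off what must change. Two bonds form, N8-C2 and N6-C9. They tie both ends of the azide chain to the two alkene carbons, so a ring of five atoms closes: N8, N5, N6, C9 and C2. C2-C9 drops to a single bond, and N8-N5 drops to a single bond. The methoxymethyl group stays on N8, and C2 keeps its methyl group and its carbonyl group.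

For the numbers that come now, energies are given in electronic energy at B3LYP-D3(BJ)/def2-SVP in the gas phase, unless something else is named, and a barrier is counted from the complex of the two partners. Likewise, the charges are IAO charges and the bond orders are of Wiberg's kind, in the IAO basis.

The bonds to watch are N8-C2 and N6-C9. In the calculation, 25% into the stretch of the path in which the bonds change, the electronic energy at B3LYP-D3(BJ)/def2-SVP in the gas phase stands at 15.2 kcal/mol above the complex of the two partners; N8-C2 is 2.35 Å long (bond order 0.11), N6-C9 is 2.30 Å long (0.18).

Where does the transition state lie? The transition state lies at 48% of the stretch of the path in which the bonds change.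

How high is the barrier? The calculation finds a barrier in electronic energy above the complex of the two partners at B3LYP-D3(BJ)/def2-SVP in the gas phase that comes to 19.3 kcal/mol. Right beside it stands a barrier in electronic energy above the complex of the two partners at ωB97M-V/def2-TZVP//B3LYP-D3(BJ)/def2-SVP in the gas phase that comes to 23.9 kcal/mol.

At the transition state the reacting atoms form a ring of five atoms, and the carbonyl group on C2 is s-trans: its oxygen lies on the side of its bond to C2 away from the double bond C2-C9.

How far have the bond changes come at the transition state? Judged by how far the bond changes have come at the transition state, 38% on average (under 40% early, over 60% late), the transition state is early; the per cent of the stretch says where it lies on the way, which is another measure.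

The path runs in one stage.

Now look again at N8-C2 and N6-C9. 96% into the stretch of the path in which the bonds change, the electronic energy at B3LYP-D3(BJ)/def2-SVP in the gas phase stands at 4.0 kcal/mol below the complex of the two partners; N8-C2 is 1.65 Å long (bond order 0.81), N6-C9 is 1.50 Å long (0.97).

At 96% of that stretch the path is not yet at its end: the energy there lies 9.0 kcal/mol above the minimum at the product end of the path. The calculation gives a reaction energy in electronic energy between the minima at the two ends of the path at B3LYP-D3(BJ)/def2-SVP in the gas phase that comes to -13.0 kcal/mol.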